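`COC[C:5](=[CH2:9])[CH2:7][O:1][C:2](SC)=[S:4]>>COC[C:5]([CH2:9][S:4][C:2](SC)=[O:1])=[CH2:7]`

`COc1ccc([C:5](=[CH2:9])[CH2:7][O:1][C:2](SC)=[S:4])cc1>>COc1ccc([C:5]([CH2:9][S:4][C:2](SC)=[O:1])=[CH2:7])cc1`

The two reactions drawn here belong to one class: read from left to right, each is a [3,3] rearrangement of an O-allylic thiono compound to the S-allylic thiolo compound, drawn as one step.

The single change between the two structures is the group on C5: a methoxymethyl group in the methoxymethyl member, a 4-methoxyphenyl group in the 4-methoxyphenyl member. The rest of the two reactants is drawn alike. Each reactant is a dithiocarbonate. C5 carries a double bond to the terminal methylene carbon C9 and a single bond to the methylene carbon C7, and C7 is bonded to O1. O1 is bonded to C2, which carries a double bond to S4 and a single bond to a methylthio group. The atoms S4, C2, O1, C7, C5 and C9 form an open chain of six, with S4 and C9 at its ends. In both reactions the bond S4-C9 forms and the bond O1-C7 breaks. In the same step C2-O1 rises to a double bond, S4-C2 drops to a single bond, C7-C5 rises to a double bond and C5-C9 drops to a single bond. The varied group is attached directly to C5, an atom that neither gains nor loses a bond partner and stands next to both C7 and C9. In each product C7 is the terminal methylene carbon, C9 links C5 to S4, and C2 bears a carbonyl oxygen, O1, with the methylthio group still in place.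

For either member a barrier is the height above the reactant at its lowest located minimum; the level and the medium stay the same throughout: B3LYP-D3(BJ)/def2-SVP, in the gas phase; a gap is called only where it is larger than 1.0 kcal/mol; the geometries come from B3LYP-D3(BJ)/def2-SVP for both kinds of energy, the harmonic frequencies from the same level; a free energy here means 298.15 K and an ideal gas at 1 atm for every molecule. The members are compared by their boat transition states, and the chair ones are left out.

In electronic energy one finds a barrier of 26.7 kcal/mol for the methoxymethyl member and of 24.3 kcal/mol for the 4-methoxyphenyl member, a gap of 2.4 kcal/mol with the 4-methoxyphenyl member as the lower.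

For the methoxymethyl member the barrier in free energy is 24.3 kcal/mol, for the 4-methoxyphenyl member it is 23.7 kcal/mol: the two lie 0.6 kcal/mol apart, too close to call.

With the change of the kind of energy the methoxymethyl member's barrier moves by -2.4 kcal/mol and the 4-methoxyphenyl member's by -0.6 kcal/mol; the gap, the 4-methoxyphenyl member's barrier less the methoxymethyl member's, goes from -2.4 kcal/mol to -0.6 kcal/mol: a move of 1.8 kcal/mol.

Taking the counted pairs of the class together, 155 pairs of 135 reactions, 0.8 kcal/mol is the median size of a barrier's move and 0.6 kcal/mol that of a gap's; eight of ten gaps move by 1.1 kcal/mol or less; the order that is called in electronic energy, in 83 pairs, stands in free energy in 65, is turned round in none and is too close to call in 18; this pair is among those counted.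

Turning to a further pair of the class, the gap in free energy is estimated as the gap in electronic energy, plus or minus 1.1 kcal/mol in eight cases of ten; a single barrier moves further, though by less than twice as much: 0.8 kcal/mol in the median against 0.6 kcal/mol; none of these numbers says how accurate the harmonic treatment is.

Worked on this pair: a move of 1.8 kcal/mol, beyond the allowance of 1.1 kcal/mol; the 4-methoxyphenyl member has the lower barrier in electronic energy; in free energy the two are too close to call.

How often such an estimate holds was counted on some computed cases of the class; for further cases it may hold less often.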